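Start with what is drawn. The reactant `N[C:9](=[O:1])[NH:6][CH2:8]CO` is a urea with a free amino group on one side of the carbonyl carbon C9 and the nitrogen N6 on the other. N6 carries one hydrogen and the methylene carbon C8, and C8 is the near end of a two-carbon chain that finishes in a hydroxyl group. The carbonyl oxygen O1 sits on C9, so O1 and C8 are separated by C9 and N6 only.

In the product `N[C+:9]([O:1][CH2:8]CO)[NH-:6]` the hydroxyethyl chain has changed its seat. The bond N6-C8 breaks and the bond O1-C8 forms, all in the same step. The drawing leaves N6 with a formal negative charge and C9 with a formal positive one, and C9-O1 drops to a single bond. At the saddle point the reacting atoms O1, C9, N6 and C8 make a ring of four atoms. The free amino group and the hydroxyl group keep their places throughout.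

The saddle point and the minima on both sides of it were optimised at a single level, and the other levels are single points on those structures. For the conventions, the level is B3LYP-D3(BJ)/def2-SVP in the gas phase and the energies are given in electronic energy, unless something else is named; a barrier is counted from the minimum at the reactant end of the path.

Anyone quoting a barrier for this alkyl shift quotes it at some level. What does each change of level do to the number? How high is the barrier in each case?

The shifts come before the barriers. With the same basis set, going from B3LYP-D3(BJ)/def2-SVP to B3LYP/def2-SVP//B3LYP-D3(BJ)/def2-SVP, in electronic energy in the gas phase, moves the barrier, counted from the minimum at the reactant end of the path, by 0.3 kcal/mol, which counts as about the same. Next in line, going from B3LYP-D3(BJ)/def2-SVP to M06-2X/def2-TZVP//B3LYP-D3(BJ)/def2-SVP, in electronic energy in the gas phase, raises the barrier, counted from the minimum at the reactant end of the path, by 3.1 kcal/mol. For the remaining level, going from B3LYP-D3(BJ)/def2-SVP to ωB97M-V/def2-TZVP//B3LYP-D3(BJ)/def2-SVP, in electronic energy in the gas phase, moves the barrier, counted from the minimum at the reactant end of the path, by 0.2 kcal/mol, which counts as about the same.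

Now the heights themselves for moving C8 from N6 to O1: the barrier in electronic energy above the minimum at the reactant end of the path in the gas phase, always with the saddle point and the minima on both sides as optimised at B3LYP-D3(BJ)/def2-SVP, comes to 74.3 kcal/mol at B3LYP-D3(BJ)/def2-SVP, 74.6 kcal/mol at B3LYP/def2-SVP, 77.4 kcal/mol at M06-2X/def2-TZVP and 74.1 kcal/mol at ωB97M-V/def2-TZVP.

What about the energy of the product end against the reactant end? The geometry's own level yields a reaction energy of 24.7 kcal/mol in electronic energy between the minima at the two ends of the path at B3LYP-D3(BJ)/def2-SVP in the gas phase. The single point on the same basis set comes out as a reaction energy of 24.2 kcal/mol in electronic energy between the minima at the two ends of the path at B3LYP/def2-SVP//B3LYP-D3(BJ)/def2-SVP in the gas phase. The next single point has a reaction energy of 20.1 kcal/mol in electronic energy between the minima at the two ends of the path at M06-2X/def2-TZVP//B3LYP-D3(BJ)/def2-SVP in the gas phase. The fourth entry is a reaction energy of 21.3 kcal/mol in electronic energy between the minima at the two ends of the path at ωB97M-V/def2-TZVP//B3LYP-D3(BJ)/def2-SVP in the gas phase.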